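Four atoms make the ring in which the bonds of this step change at the saddle point, and you find them by reading the reaction: `C=[C:1]=[N:6]C(C)=O.[CH4:3]>>C=[C:1]([NH:6]C(C)=O)[CH3:3]`. In this step a carbon-carbon bond forms, a hydrogen-nitrogen bond forms, a carbon-hydrogen bond breaks and a carbon-nitrogen double bond becomes a single bond; the steps of its class, steps that start from two molecules, taken from a public data set and computed anew, all share this pattern of bonds between the same elements. For the class it counts which bonds change and which of them share an atom, nothing else in the molecules; no member has more than 10 non-hydrogen atoms. Which molecules meet here? One is methane, with C3 as its carbon and H3 as one of its four hydrogens. The other is an open chain: a methylene end is double-bonded to C1, C1 is double-bonded to N6, and N6 carries an acetyl group. What sits at the reacting atoms before anything happens? C1 bears the methylene end and N6, and no hydrogen. N6 bears C1 and the acetyl carbon, and no hydrogen either. C3 carries three further hydrogens besides H3. Which atoms, then, make up the ring? Round it at the saddle point lie C3, H3, N6 and C1. The C3-H3 bond breaks, and H3 ends up on nitrogen as the new N6-H3 bond forms. C3 finds its new partner in C1: the C3-C1 bond forms, and N6-C1 drops to a single bond. What is new in the product? C1 now bears a methyl group, and N6 bears the former H3 beside its acetyl group. The two barriers told here count from the separated molecules; in this class two molecules meet at the saddle point; all at B3LYP-D3(BJ)/def2-SVP in the gas phase, the geometries and harmonic frequencies too. A barrier with zero-point energy is the electronic barrier plus the change in the energy that vibrations retain at absolute zero. A correction of -0.8 kcal/mol leads from this step's barrier of 72.9 kcal/mol in electronic energy to 72.1 kcal/mol with zero-point energy. 75 steps of the class are counted: their median correction is -1.8 kcal/mol, and four of five run from -2.5 kcal/mol to -0.5 kcal/mol; this step's correction lies inside that range. On a further step of the class take 1.8 kcal/mol off the electronic barrier and keep a margin of 1.3 kcal/mol: that held in at least four of five counted steps. For this step the median correction gives 71.1 kcal/mol, the computed barrier 72.1 kcal/mol: a gap of 1.0 kcal/mol, inside the margin.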